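Two bonds have to be made in `C[N:3]=[N+:1]=[N-:6].COC(=O)OC[C:7]#[CH:4]>>COC(=O)OC[c:7]1[n:3](C)[n:1][n:6][cH:4]1`, N3-C7 and N6-C4, and the drawing marks none as broken. Reading the structures, N3 carries the methyl group, C7 carries the side chain with the carbonate, and C4 carries the hydrogen of the alkyne end. The drawn product holds a five-membered ring of C7, N3, N1, N6 and C4.

The step drawn here, read from left to right, is a 1,3-dipolar cycloaddition of an azide to an alkyne.

A sceptic asks first where any number for this step comes from. The saddle point and the minima on both sides were optimised at B3LYP-D3(BJ)/def2-SVP in gas phase, and every other level here is a single point on those geometries. What has to be known, then? How high is the barrier at the level that located the saddle point? What do the other two levels give? How large is the gap between each of them and that starting figure? The same questions stand for the reaction energy.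

A barrier means nothing until its terms are stated, and they come now. Unless something else is named, barriers are counted from the separated molecules and given in electronic energy, in the gas phase, at B3LYP-D3(BJ)/def2-SVP. The starting figure for this step is a barrier of 12.5 kcal/mol at B3LYP-D3(BJ)/def2-SVP in the gas phase, in electronic energy, above the separated molecules. Next comes a barrier of 18.0 kcal/mol at M06-2X/6-311+G(d,p)//B3LYP-D3(BJ)/def2-SVP in the gas phase, in electronic energy, above the separated molecules. The remaining single point brings a barrier of 20.1 kcal/mol at ωB97X-D/def2-TZVP//B3LYP-D3(BJ)/def2-SVP in the gas phase, in electronic energy, above the separated molecules.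

What of the product end of the step? The calculation places it at a reaction energy of -79.1 kcal/mol at B3LYP-D3(BJ)/def2-SVP in the gas phase, in electronic energy, between the separate, relaxed molecules of the two sides. Its companion figure is a reaction energy of -78.1 kcal/mol at M06-2X/6-311+G(d,p)//B3LYP-D3(BJ)/def2-SVP in the gas phase, in electronic energy, between the separate, relaxed molecules of the two sides. The remaining figure for this end is a reaction energy of -77.2 kcal/mol at ωB97X-D/def2-TZVP//B3LYP-D3(BJ)/def2-SVP in the gas phase, in electronic energy, between the separate, relaxed molecules of the two sides.

One question stays open: how large is each gap for the barrier, stated as a difference and with its direction? Going from B3LYP-D3(BJ)/def2-SVP to M06-2X/6-311+G(d,p)//B3LYP-D3(BJ)/def2-SVP, in electronic energy in the gas phase, raises the barrier, counted from the separated molecules, by 5.5 kcal/mol. For the remaining single point, going from B3LYP-D3(BJ)/def2-SVP to ωB97X-D/def2-TZVP//B3LYP-D3(BJ)/def2-SVP, in electronic energy in the gas phase, raises the barrier, counted from the separated molecules, by 7.6 kcal/mol.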